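The question is how `N#CC[C@H]1CCC1=O` comes apart into `N#CCC=C=O` and `C=C`: which bonds change, in what sequence, and how high the barrier is.

At the reactant end of the path stands the cyclobutanone, with the labels `N#CC[C@H:7]1[CH2:1][CH2:5][C:4]1=O`. The molecule contains a single four-membered ring. Going round it, C7 is bonded to C1, C1 to C5, C5 to C4, and C4 back to C7. C4 is the carbonyl carbon and holds the oxygen. C1 and C5 are methylene groups. C7 carries one hydrogen and a side chain, a methylene group bearing the cyano group, and it is drawn with a defined configuration.

Now compare the two ends of the reaction as drawn. The labelled products are `N#CC[CH:7]=[C:4]=O` and `[CH2:1]=[CH2:5]`. C7 and C4 end up in the first of these molecules, and C1 and C5 in the second. Two ring bonds must therefore go: C7-C1 breaks and C5-C4 breaks. These are opposite sides of the ring, and they share no atom. The two remaining sides are the bonds that stay: C7-C4 rises to a double bond, and C1-C5 rises to a double bond. The partners of each new double bond are already joined in the ring. C4 keeps its oxygen and ends up with two double bonds. C7 keeps its hydrogen and its side chain, and in `N#CCC=C=O` it carries a double bond, so the defined configuration of the reactant is gone. The cyano group and the methylene group that holds it lie outside the four bonds that change.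

The step drawn here, read from left to right, is a [2+2] cycloreversion of a cyclobutanone to a ketene and an alkene.

Four questions are open. How high is the barrier? Where on the path does the transition state lie? How many stages does the path have? Do C7-C1 and C5-C4 change together or one after the other?

To follow the path, the energies and the bonds need a common footing. Throughout, what follows is electronic energy at B3LYP-D3(BJ)/def2-SVP in the gas phase wherever nothing else is named, with each barrier counted from the minimum at the reactant end of the path. Likewise, bond orders are Wiberg bond orders in the IAO basis and charges are IAO charges.

The place to look at is the saddle point of the path. The transition state lies at 61% of the stretch of the path in which the bonds change, and judged by how far the bond changes have come, the transition state is central. The two ring bonds that must break are what to inspect in the molecule there. 61% into the stretch of the path in which the bonds change, the electronic energy at B3LYP-D3(BJ)/def2-SVP in the gas phase stands at 50.3 kcal/mol above the minimum at the reactant end of the path; C7-C1 is 2.56 Å long (bond order 0.28), C5-C4 is 1.76 Å long (0.59). The climb to this saddle point comes out as a barrier of 50.3 kcal/mol in electronic energy above the minimum at the reactant end of the path at B3LYP-D3(BJ)/def2-SVP in the gas phase. Beside it the calculation places a barrier of 54.6 kcal/mol in electronic energy above the minimum at the reactant end of the path at ωB97M-V/def2-TZVP//B3LYP-D3(BJ)/def2-SVP in the gas phase.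

Next comes the matter of sequence, and with it the shape of the whole path. The path has a single stage. Along the path C7-C1 changes before C5-C4. C7-C1 is half changed at 48% of the stretch of the path in which the bonds change, and C5-C4 is half changed at 66% of that stretch. At the saddle point itself, C7-C1 is further along than C5-C4 at the transition state.

What remains is to look at the same two ring bonds on the other side of the saddle point. 98% into the stretch of the path in which the bonds change, the electronic energy at B3LYP-D3(BJ)/def2-SVP in the gas phase stands at 37.9 kcal/mol above the minimum at the reactant end of the path; C7-C1 is 2.85 Å long (bond order 0.02), C5-C4 is 2.43 Å long (0.09). At 98% of that stretch the path is not yet at its end: the energy there lies 9.7 kcal/mol above the minimum at the product end of the path. The step has a 28.2 kcal/mol reaction energy in electronic energy between the minima at the two ends of the path at B3LYP-D3(BJ)/def2-SVP in the gas phase.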